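How far along its path does the saddle point of this step lie, and does the step stand with the others of its class?

Let us begin with what the drawing carries at the reacting atoms: `C[Si](C)(C)C[C:2]1=[CH:5][CH2:7][O:4][C:8](=O)[CH2:9]1>>C[Si](C)(C)C[C:2]([CH:5]=[CH2:7])=[CH2:9].O=[C:8]=[O:4]`. The step drawn here, read from left to right, is a retro-hetero-Diels-Alder loss of carbon dioxide from a 3,6-dihydro-2-pyranone to a diene.

Take the left-hand molecule slowly, atom by atom. It is a six-membered ring of five carbons and one oxygen. Start the walk round it at C2. C2 is joined by a double bond to C5, and C5 carries one hydrogen. C5 is joined to C7, a methylene carbon, and C7 is joined to the ring oxygen O4. O4 is joined to C8, the carbonyl carbon, which bears a doubly bonded oxygen outside the ring. C8 is joined to C9, a second methylene carbon, and C9 is joined to C2, which brings us round.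

The one substituent on a ring carbon, apart from the carbonyl oxygen, sits on C2: a trimethylsilylmethyl group. Its methylene carbon links C2 to silicon, and the silicon carries three methyl groups. Now look at where that places the group. C9, at one of the breaking bonds, stands directly next to C2. C7, at the other, stands two bonds from C2, with C5 between them.

What has to change? Two bonds of the ring break: C9-C8 and C7-O4. The atoms C8 and O4 leave with the carbonyl oxygen as carbon dioxide, `O=[C:8]=[O:4]`. O4-C8 rises to a double bond. The four remaining ring carbons stay joined as a chain, C9, C2, C5 and C7, and that chain is the diene `[CH2:7]=[CH:5][C:2](=[CH2:9])C[Si](C)(C)C`. C9-C2 rises to a double bond. C5-C7 rises to a double bond. C2-C5 drops to a single bond. The trimethylsilylmethyl group stays on C2, which is now an inner carbon of the diene, beside C5, the other inner carbon. C9 and C7 are the two methylene ends.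

How far have the two breaking bonds come at the saddle point of the path that joins the two ends?

How far a bond has come means the share that it has made of its change in Wiberg bond order between the path's two ends; energies are electronic, at B3LYP-D3(BJ)/def2-SVP, in the gas phase, counted from the minimum at the reactant end of the path. This step's barrier is 32.7 kcal/mol and its reaction energy +2.2 kcal/mol. The saddle point in numbers: C9-C8 1.71 Å (bond order 0.70) and C7-O4 2.27 Å (bond order 0.24). At the saddle point the two breaking bonds have come 51% of their way on the mean; its class, 409 steps computed alike, has a median of 53%, with eight of ten from 50% to 56%: this step lies at the lower edge of that span, within a point of its end. Halved at the median of their reaction energies, -0.4 kcal/mol, these steps show a median of 53% at the saddle points of the half with the lower reaction energies and of 54% in the other half: within a point of each other: in this class the two halves do not part; this step is of the half with the higher reaction energies. From class to class: of the 87 classes computed alike, the third whose median reaction energies are the most downhill (-107.9 kcal/mol to -31.5 kcal/mol) has its classes' saddle points at a median of 27%, the middle third 39%, the third at the uphill end (-9.5 kcal/mol to +39.7 kcal/mol) 51%; this step's class, at -0.4 kcal/mol, is of the last third; for related steps textbooks know this direction, the more downhill the earlier the saddle point, as the Hammond postulate. Over the steps of this step's class the bond in C9-C8's place is the further along at the saddle point in 0 of every 100, the one in C7-O4's place in 100; in 0 the two are level or no call can be made; in this step C7-O4 is the further along. Within 3 points of the median of this step's class: there lie eight of ten or more of its steps, and so much a next step of the class has to allow for.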